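What does the step `c1cc(Br)ccc1O[C:1](Cc1ccc(Cl)cc1)C.[CH2:6]=[CH:4]C(OC)=O>>Clc1ccc(C[C@:1](C)(Oc2ccc(Br)cc2)[CH2:6][CH:4]C(OC)=O)cc1` require in bonds, and how high is its barrier?

C1-C6 forms as a new bond, and C6-C4 becomes single. No bond is drawn as breaking. In the substrate, C1 carries the unpaired electron and bears a methyl group, a methylene group joined to a chlorine-bearing benzene ring, and an oxygen joined to a bromine-bearing benzene ring. In the methyl acrylate, C6 is the unsubstituted methylene end of the double bond, and C4 bears the ester group. In the product, the unpaired electron stands on C4, beside that ester group. What happens here is an addition of a carbon radical to an alkene with an acceptor group.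

How far apart are C1 and C6 at the saddle point, and how far has C6-C4 stretched there? The alkene has C6-C4 measuring 1.32 Å at the path's start. At the saddle point, the calculation gives C1-C6 at 2.37 Å in the transition state, beside C6-C4 measuring 1.35 Å in the transition structure. The optimised product has C1-C6 of length 1.55 Å at the path's product end and C6-C4 measuring 1.48 Å in the path's last minimum.

Now the energies. The geometries and energies come from OrbMol v2, a neural network potential. For these numbers, energies are gas-phase electronic energy, measured from the partners' complex. What is the barrier? This addition has a barrier of 2.3 kcal/mol. Where does the step finish? The calculation assigns it a -24.8 kcal/mol reaction energy, between the two end minima. The start is one located arrangement of the partners, in one conformer, which need not be the lowest. The potential mimics ωB97M-V with def2-TZVPD.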